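In `CCC[C:7]#[N+:4][S-:9].c1csc([C:5]#[CH:3])c1>>CCC[c:7]1[n:4][s:9][cH:3][c:5]1-c1cccs1`, two bonds have to be made, C7-C5 and S9-C3, and two bonds already present, C7-N4 and C5-C3, change their order; no bond is broken outright. The partner on the left is a nitrile sulfide, `CCC[C:7]#[N+:4][S-:9]`. A propyl chain stands on C7, C7 is joined by a triple bond to N4, and N4 is joined by a single bond to S9. As drawn, N4 bears a formal positive charge and S9 a formal negative one. C7 and S9 are the two ends of this chain of three atoms, and each end has to take up a new bond. The other partner, `[CH:3]#[C:5]c1cccs1`, is an alkyne on a thiophene ring. C5 is the alkyne carbon attached to the ring, at the ring carbon next to sulfur, and C3 is the terminal carbon that carries the hydrogen. The product, `CCC[c:7]1[n:4][s:9][cH:3][c:5]1-c1cccs1`, is an isothiazole, neutral as drawn. Three atoms from one partner and two from the other make up its ring of five. The drawn product fixes the orientation of the alkyne: the substituted carbon C5 is bonded to C7, and the terminal carbon C3 is bonded to S9. C7-N4, triple in the reactant, is a ring bond in the product, and so is C5-C3, triple in the alkyne. The bond between nitrogen and sulfur stays, and the propyl chain and the thiophene ring stand on the new ring as substituents, C7 bearing the chain and C5 the thiophene. All of this belongs to one reaction step, with one saddle point between the partners and the product. How high is that saddle point?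

No structure was relaxed in a solvent: each number there rests on single points at the gas-phase geometries and is set against the gas phase; energies are electronic, at B3LYP-D3(BJ)/def2-SVP, the barrier counted from the complex of the two partners; 0.5 kcal/mol or less counts as about the same. The calculation finds a barrier of 15.2 kcal/mol in the gas phase for this step. For acetonitrile, the conductor-like model raises the barrier by 2.0 kcal/mol; SMD raises it by 2.1 kcal/mol. For toluene, the conductor-like model raises the barrier by 1.0 kcal/mol; SMD raises it by 1.3 kcal/mol. Of the two solvents in the conductor-like model, acetonitrile gives the higher barrier, by 1.0 kcal/mol. The charges are IAO charges. The labelled atoms are C7, N4 and S9 of the nitrile sulfide and C5 and C3 of the alkyne; C7-C5 and S9-C3 form at them, and C7-N4 and C5-C3 change their order. Signs aside, the labelled atoms bear about as much charge at the transition state as at the reactant end of the path. Of every 100 steps computed alike whose labelled atoms bear about as much charge, signs aside, at the transition state, acetonitrile in the conductor-like model lowers the barrier in 47, leaves it about the same in 35 and raises it in 18: this step is one of the 18 with the higher barrier; in SMD acetonitrile raises this step's barrier.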